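The hydrogen member: `C[N:7]([SiH3:4])[CH:6]=[O:1]>>C/[N:7]=[CH:6]/[O:1][SiH3:4]`. The 4-methoxyphenyl member: `COc1ccc([C:6](=[O:1])[N:7](C)[SiH3:4])cc1>>COc1ccc(/[C:6]([O:1][SiH3:4])=[N:7]\C)cc1`. As drawn, from left to right, either reaction is a 1,3-shift of a silyl group from nitrogen to oxygen.

The single change between the two structures is the group on C6: a hydrogen atom in the hydrogen member, a 4-methoxyphenyl group in the 4-methoxyphenyl member. Everything else in the drawing is shared. Each reactant is an amide: C6 carries a double bond to O1 and a single bond to N7, and N7 bears a methyl group and the silyl group, whose silicon is Si4. The hydrogen member's reactant is a formamide, the 4-methoxyphenyl member's a benzamide with a methoxy group para to the ring carbon bonded to C6. In both reactions Si4-O1 forms and Si4-N7 breaks. N7-C6 rises to a double bond and C6-O1 drops to a single bond. The varied group sits directly on C6, which has the same three neighbours on both sides of the arrow and stands next to O1 and N7, the two atoms that exchange Si4. Each product is a silyl imidate, with the methyl group on N7 and the silyl group on O1.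

A gap is called only where it is larger than 1.0 kcal/mol; the energies in both media rest on the geometries optimised in the gas phase; the zero of both barriers is the reactant at its lowest located minimum; the numbers compared are electronic energies at B3LYP-D3(BJ)/def2-SVP. In the gas phase the barrier is 16.5 kcal/mol for the hydrogen member and 10.7 kcal/mol for the 4-methoxyphenyl member, a gap of 5.8 kcal/mol with the 4-methoxyphenyl member as the lower. In a conductor-like polarizable continuum model of toluene, the hydrogen member has a barrier of 16.7 kcal/mol and the 4-methoxyphenyl member one of 10.9 kcal/mol: the two lie 5.8 kcal/mol apart, and the 4-methoxyphenyl member has the lower barrier. The change from the gas phase to the conductor-like model of toluene moves the hydrogen member's barrier by +0.2 kcal/mol and the 4-methoxyphenyl member's by +0.2 kcal/mol; the gap, the 4-methoxyphenyl member's barrier less the hydrogen member's, stays at -5.8 kcal/mol: unchanged to the tenth. Taking the counted pairs of the class together, 244 pairs of 171 reactions, 0.4 kcal/mol is the median size of a barrier's move and 0.1 kcal/mol that of a gap's; eight of ten gaps move by 0.3 kcal/mol or less; the order that is called in the gas phase, in 162 pairs, stands in the conductor-like model of toluene in 155, is turned round in none and is too close to call in 7; the count takes in this pair too. As for a further pair of this class, take the gap in the gas phase as the estimate of the gap in the conductor-like model of toluene, usually to within 0.3 kcal/mol; a barrier by itself moves by 0.4 kcal/mol in the median, at least twice as far as a gap (0.1 kcal/mol); what is counted is what the change of medium does to a pair's gap, not the error of the continuum model. For this pair the gap's move is 0.0 kcal/mol: within the 0.3 kcal/mol that covers eight cases of ten; and the order stands: the lower barrier is the 4-methoxyphenyl member's in the gas phase and in the conductor-like model of toluene.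

How often such an estimate holds was counted on some computed cases of the class; for further cases it may hold less often.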